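`C/[N:8]=[N+:4](\C)[N-:5]c1cccc(Cl)c1.[CH:3]#[CH:9]`

What barrier does each level of theory give for this step, and how far apart are the numbers?

Two bonds have to form, N8-C3 and N5-C9, and the whole change is drawn in this reaction: `C/[N:8]=[N+:4](\C)[N-:5]c1cccc(Cl)c1.[CH:3]#[CH:9]>>C[N:8]1[N:4](C)[N:5](c2cccc(Cl)c2)[CH:9]=[CH:3]1`. Read the left side atom by atom. N8 carries a methyl group and is double-bonded to N4, which carries the second methyl group and a formal positive charge. N4 is singly bonded to N5, which holds a formal negative charge and the chlorophenyl group. In the other molecule, C3 and C9 are joined by a triple bond, and each carries one hydrogen. No bond is drawn as breaking outright. N8-N4 drops to a single bond, and C3-C9 drops to a double bond. The product is a five-membered ring, running N8, N4, N5, C9, C3 around.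

The step drawn here, read from left to right, is a 1,3-dipolar cycloaddition of an azimine to an alkyne.

Now the geometry. The saddle point and the minima on both sides were optimised at B3LYP-D3(BJ)/def2-SVP, and at that saddle point the reacting atoms form a ring of five atoms. Those structures stay as they are from here on; each other level is a single point on them, which evaluates the energy anew.

Two questions are open. How high does the saddle point stand above the separated azimine and alkyne? And how far does that number differ from level to level?

Before any number, one convention: unless something else is named, an energy here is an electronic energy at B3LYP-D3(BJ)/def2-SVP in the gas phase, and a barrier is counted from the separated molecules.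

Begin with the level of the geometry. The calculation finds an 8.3 kcal/mol barrier in electronic energy above the separated molecules at B3LYP-D3(BJ)/def2-SVP in the gas phase. The step from one side to the other carries a -67.6 kcal/mol reaction energy in electronic energy between the separate, relaxed molecules of the two sides at B3LYP-D3(BJ)/def2-SVP in the gas phase.

Next, change the basis set alone. This single point yields a 7.6 kcal/mol barrier in electronic energy above the separated molecules at B3LYP-D3(BJ)/6-31G(d)//B3LYP-D3(BJ)/def2-SVP in the gas phase. For the step as drawn, it yields a -66.6 kcal/mol reaction energy in electronic energy between the separate, relaxed molecules of the two sides at B3LYP-D3(BJ)/6-31G(d)//B3LYP-D3(BJ)/def2-SVP in the gas phase. In electronic energy in the gas phase, the change from B3LYP-D3(BJ)/def2-SVP to B3LYP-D3(BJ)/6-31G(d)//B3LYP-D3(BJ)/def2-SVP moves the barrier, counted from the separated molecules, by 0.7 kcal/mol, which counts as about the same.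

The next level keeps the basis set of the geometry's own level and leaves out the dispersion term. What is the barrier now? The answer is a 14.6 kcal/mol barrier in electronic energy above the separated molecules at B3LYP/def2-SVP//B3LYP-D3(BJ)/def2-SVP in the gas phase. The reaction energy of this single point is a -62.1 kcal/mol reaction energy in electronic energy between the separate, relaxed molecules of the two sides at B3LYP/def2-SVP//B3LYP-D3(BJ)/def2-SVP in the gas phase. In electronic energy in the gas phase, the change from B3LYP-D3(BJ)/def2-SVP to B3LYP/def2-SVP//B3LYP-D3(BJ)/def2-SVP raises the barrier, counted from the separated molecules, by 6.3 kcal/mol.

The last level changes both the functional and the basis set. Here the saddle point comes out with a 13.6 kcal/mol barrier in electronic energy above the separated molecules at M06-2X/def2-TZVP//B3LYP-D3(BJ)/def2-SVP in the gas phase. The two ends of the step are separated by a -64.4 kcal/mol reaction energy in electronic energy between the separate, relaxed molecules of the two sides at M06-2X/def2-TZVP//B3LYP-D3(BJ)/def2-SVP in the gas phase. In electronic energy in the gas phase, the change from B3LYP-D3(BJ)/def2-SVP to M06-2X/def2-TZVP//B3LYP-D3(BJ)/def2-SVP raises the barrier, counted from the separated molecules, by 5.3 kcal/mol.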